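Drawn as `CC[C:8](=O)[O:9]/[C:7](C)=[N:5]/C1CCC1>>CC[C:8](=O)[N:5](C1CCC1)[C:7](C)=[O:9]`, the step starts from a structure in which the carbonyl carbon C8 carries an ethyl group and is tied through O9 to C7. C7 bears a methyl group and is doubly bonded to N5, and N5 carries a cyclobutyl group. On the product side, N5 holds three substituents: the cyclobutyl group, the propanoyl group around C8 and the acetyl group around C7. As drawn, from left to right, this step is a Mumm rearrangement. Read from the drawing, N5-C8 forms and O9-C8 breaks. C7-O9 rises to a double bond, and C7-N5 drops to a single bond. O9 remains on C7, so the propanoyl group alone changes its place, passing from oxygen to nitrogen.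

The saddle point and the minima on both sides were optimised at B3LYP-D3(BJ)/def2-SVP, and every other level discussed here is a single point on those structures. This discussion concerns this one saddle point; it ranks no level and gives no reason for a shift. What does the transfer of the propanoyl group cost at the level of the optimisation? What is the reaction energy there? And how far do these numbers differ from level to level?

Throughout, energies are given in electronic energy at B3LYP-D3(BJ)/def2-SVP in the gas phase and a barrier is counted from the reactant at its lowest located minimum, unless something else is named. For the transfer itself, the calculation arrives at a barrier of 17.5 kcal/mol in electronic energy above the reactant at its lowest located minimum at B3LYP-D3(BJ)/def2-SVP in the gas phase. The step as drawn carries a reaction energy of -15.6 kcal/mol in electronic energy between the reactant and the product, each at its lowest located minimum at B3LYP-D3(BJ)/def2-SVP in the gas phase.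

Of the single points, the first to consider yields a barrier of 16.7 kcal/mol in electronic energy above the reactant at its lowest located minimum at PBE0-D3(BJ)/def2-TZVP//B3LYP-D3(BJ)/def2-SVP in the gas phase. The step as drawn then carries a reaction energy of -13.2 kcal/mol in electronic energy between the reactant and the product, each at its lowest located minimum at PBE0-D3(BJ)/def2-TZVP//B3LYP-D3(BJ)/def2-SVP in the gas phase. In electronic energy in the gas phase, the change from B3LYP-D3(BJ)/def2-SVP to PBE0-D3(BJ)/def2-TZVP//B3LYP-D3(BJ)/def2-SVP moves the barrier, counted from the reactant at its lowest located minimum, by 0.8 kcal/mol: the two values count as about the same.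

The next single point yields a barrier of 18.4 kcal/mol in electronic energy above the reactant at its lowest located minimum at ωB97X-D/def2-TZVP//B3LYP-D3(BJ)/def2-SVP in the gas phase. For the step as drawn, the companion number is a reaction energy of -13.0 kcal/mol in electronic energy between the reactant and the product, each at its lowest located minimum at ωB97X-D/def2-TZVP//B3LYP-D3(BJ)/def2-SVP in the gas phase. In electronic energy in the gas phase, the change from B3LYP-D3(BJ)/def2-SVP to ωB97X-D/def2-TZVP//B3LYP-D3(BJ)/def2-SVP moves the barrier, counted from the reactant at its lowest located minimum, by 0.9 kcal/mol: the two values count as about the same.

The last single point yields a barrier of 19.1 kcal/mol in electronic energy above the reactant at its lowest located minimum at ωB97M-V/def2-TZVP//B3LYP-D3(BJ)/def2-SVP in the gas phase. Beside it stands a reaction energy of -12.6 kcal/mol in electronic energy between the reactant and the product, each at its lowest located minimum at ωB97M-V/def2-TZVP//B3LYP-D3(BJ)/def2-SVP in the gas phase. In electronic energy in the gas phase, the change from B3LYP-D3(BJ)/def2-SVP to ωB97M-V/def2-TZVP//B3LYP-D3(BJ)/def2-SVP raises the barrier, counted from the reactant at its lowest located minimum, by 1.6 kcal/mol.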